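`CC(C)(C1OCCO1)[C:5]#[CH:4].C[S:8][OH:2]`

The task is to follow the addition of a sulfenic acid to a terminal alkyne along its path, bond by bond, and to state how high the barrier is and where the transition state lies.

C4, the terminal alkyne carbon, carries one hydrogen, and C5, the inner alkyne carbon, carries a quaternary carbon with two methyl groups. The fourth bond of that quaternary carbon goes to a ring carbon bonded to two oxygen atoms. The ring has five members: that carbon, the two oxygen atoms and two methylene carbons. In the partner, S8 carries a methyl group and is bonded to O2, which in turn carries H2.

Written out with these labels, the reaction is `CC(C)(C1OCCO1)[C:5]#[CH:4].C[S:8][OH:2]>>CC(C)(C1OCCO1)[C:5](=[CH2:4])[S@:8](C)=[O:2]`. The step drawn here, read from left to right, is a syn addition of a sulfenic acid to an alkyne over five centres, giving the vinyl sulfoxide.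

Reading the two sides against each other, C4-H2 and C5-S8 form and O2-H2 breaks, so two bonds form and one breaks. C4-C5 is drawn as a triple bond on the left and as a double bond on the right, and O2-S8 goes from a single bond to a double bond. H2 thus moves from O2 to C4, and S8 ends up on C5, the carbon that bears the quaternary centre, while C4 ends up as a methylene end with two hydrogens. S8 keeps its methyl group and O2, now a sulfoxide oxygen with no hydrogen. The five atoms in play are C4, C5, S8, O2 and H2.

Numbers now enter, and two conventions govern them. What follows is electronic energy at B3LYP-D3(BJ)/def2-SVP in the gas phase, with each barrier counted from the complex of the two partners, wherever nothing else is named. By bond order is meant the Wiberg bond order in the IAO basis, by charge the IAO charge.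

Look at C4-H2, C5-S8 and O2-H2 on the climb: once 26% of the stretch of the path in which the bonds change lies behind, the electronic energy at B3LYP-D3(BJ)/def2-SVP in the gas phase has come to 14.6 kcal/mol above the complex of the two partners; C4-H2 measures 1.76 Å (bond order 0.12), C5-S8 measures 2.66 Å (0.13), O2-H2 measures 1.00 Å (0.75).

Where does the transition state lie? The transition state lies at 52% of the stretch of the path in which the bonds change.

How high is the barrier there? The calculation finds a barrier that comes to 18.9 kcal/mol above the complex of the two partners, in electronic energy at B3LYP-D3(BJ)/def2-SVP in the gas phase. Beside it stands a barrier that comes to 22.2 kcal/mol above the complex of the two partners, in electronic energy at ωB97M-V/def2-TZVP//B3LYP-D3(BJ)/def2-SVP in the gas phase.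

Is this transition state early or late? Early or late is judged here by the bond orders: on average the three forming and breaking bonds have come 38% of their way at the transition state (early under 40%, late over 60%), which makes it early; the place on the way, in per cent of the stretch, is a second measure.

The path has a single stage.

Beyond the saddle point, the atoms to watch are H2, with its bonds to O2 and C4, and S8, with its bond to C5: once 96% of the stretch of the path in which the bonds change lies behind, the electronic energy at B3LYP-D3(BJ)/def2-SVP in the gas phase has come to 6.8 kcal/mol below the complex of the two partners; C4-H2 measures 1.10 Å (bond order 0.89), C5-S8 measures 2.05 Å (0.74), O2-H2 measures 1.96 Å (0.05). The point at 96% of that stretch is not the path's end: its energy stands 6.9 kcal/mol above the minimum at the product end of the path. The step has a reaction energy that comes to -13.7 kcal/mol between the minima at the two ends of the path, in electronic energy at B3LYP-D3(BJ)/def2-SVP in the gas phase.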